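Which groups flank the reacting atoms? The step as drawn is `c12c(cc([cH:4][cH:1]2)NC(COc2c(c3c(cccc3)oc2-c2ccccc2)=O)=O)cccc1.[CH3:7]>>c1ccc(-c2c(c(=O)c3c(cccc3)o2)OCC(=O)N[C]2C=c3ccccc3=[CH:1][C@H:4]2[CH3:7])cc1`. C4 bears one hydrogen and is bonded to C1, which also bears one hydrogen, and to the ring carbon that carries the amide nitrogen. C7 is the carbon of the methyl radical. Beyond the amide, a methylene and an ether oxygen link the substrate to a fused ring system that bears a phenyl group.

Which bonds change? C4-C7 forms, and no bond breaks as drawn. In the product, C4 carries C7 and its hydrogen, and C4-C1 falls to a single bond. The unpaired electron is drawn on the ring carbon that carries the nitrogen.

The step is an attack of a small carbon radical at a ring carbon of a six-membered aromatic ring.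

What should this addition cost? The forecaster reasoned that the main cost would be the partial loss of aromatic stabilisation in the attacked ring. It expected naphthalene to give up less of this than benzene. The forecaster argued that attack at a beta position should gain less than attack at an alpha position. The amide nitrogen should help slightly through its lone pair. The forecaster judged that the remote side chain would have a small direct effect. The forecaster reasoned that a clearly exothermic step should have an early transition state with a long forming bond.

How far apart are the two carbons at the saddle point? The computation shows a C4-C7 distance of 2.19 Å at the transition state, and the optimised product has C4-C7 of length 1.55 Å at the path's product end.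

The blind forecast of 2.29 Å for C4-C7 in the transition structure is 0.10 Å longer than the calculated value.

What of the ring bond? C4-C1 appears as a C4-C1 distance of 1.36 Å at the start of the path, a C4-C1 distance of 1.39 Å in the transition state and a C4-C1 distance of 1.49 Å at the end of the path.

What is the barrier? The measure is gas-phase electronic energy, from the isolated molecules. The origin of both geometries and energies is OrbMol v2, which is a neural network potential. For this addition the calculation arrives at a barrier that comes to 6.7 kcal/mol. The barrier comes from one starting conformer.

The blind forecast of 7.5 kcal/mol for the barrier lies 0.8 kcal/mol over the calculated value.

What is the energy balance of the step? The two sides are set apart by a -20.0 kcal/mol reaction energy between the isolated, relaxed molecules of the two sides. The potential was fitted to ωB97M-V/def2-TZVPD. The energy of the separated reactants was raised by four tenths of a kcal/mol, to match DFT on similar steps.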